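`CC(C)[C:5]#[N+:4][O-:9].C[N:6]=[CH2:8]`

In the nitrile oxide, an isopropyl group sits on C5, and C5 is joined to N4 by a triple bond. N4 bears the formal positive charge, and its neighbour O9 bears the formal negative charge. In the imine, a methyl group sits on N6, and the other atom of the double bond, C8, is a methylene end with two hydrogens. The reaction as drawn is `CC(C)[C:5]#[N+:4][O-:9].C[N:6]=[CH2:8]>>CC(C)[C:5]1=[N:4][O:9][CH2:8][N:6]1C`. As drawn, from left to right, this step is a 1,3-dipolar cycloaddition of a nitrile oxide to an imine. Two bonds form, C5-N6 and O9-C8. The carbon of the nitrile oxide thus meets the nitrogen of the imine, and the oxygen of the nitrile oxide meets the methylene carbon. The product holds a ring of five atoms. In that ring, C5 is bonded to N4 and N6 and still carries the isopropyl group, while N6 still carries the methyl group. N6-C8 drops to a single bond, and C5-N4 is drawn as a double bond in the product. The formal charges on N4 and O9 are absent from the product as drawn.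

What remains open is the course of the path between these two drawings. Bond orders are Wiberg bond orders in the IAO basis and charges are IAO charges. Unless something else is named, an energy here is an electronic energy at B3LYP-D3(BJ)/def2-SVP in the gas phase and a barrier is counted from the complex of the two partners. For the forming bonds C5-N6 and O9-C8, the point at 25% of the stretch of the path in which the bonds change has an electronic energy at B3LYP-D3(BJ)/def2-SVP in the gas phase of 13.6 kcal/mol above the complex of the two partners, with 2.05 Å for C5-N6 (bond order 0.31), 2.39 Å for O9-C8 (0.19).

Where does the transition state lie? The transition state comes at 26% of the stretch of the path in which the bonds change. How high does it stand? In the calculation the climb comes out as a 13.6 kcal/mol barrier above the complex of the two partners, in electronic energy at B3LYP-D3(BJ)/def2-SVP in the gas phase, beside a 15.6 kcal/mol barrier above the complex of the two partners, in electronic energy at ωB97M-V/def2-TZVP//B3LYP-D3(BJ)/def2-SVP in the gas phase. Is this transition state early or late? Early or late is judged here by the bond orders: on average the two forming bonds have come 25% of their way at the transition state (early under 40%, late over 60%), which makes it early; the place on the way, in per cent of the stretch, is a second measure.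

Do C5-N6 and O9-C8 change together or one after the other? Along the path C5-N6 changes before O9-C8. C5-N6 has made half of its change by 37% of the stretch of the path in which the bonds change, and O9-C8 has made half of its change by 57% of that stretch. The path runs in one stage.

Again for C5-N6 and O9-C8, the point at 75% of the stretch of the path in which the bonds change has an electronic energy at B3LYP-D3(BJ)/def2-SVP in the gas phase of 16.8 kcal/mol below the complex of the two partners, with 1.46 Å for C5-N6 (bond order 0.97), 1.75 Å for O9-C8 (0.72). The path goes on beyond the point at 75% of that stretch: the energy there is still 17.4 kcal/mol above the minimum at the product end of the path. The calculation gives a reaction energy of -34.2 kcal/mol between the minima at the two ends of the path, in electronic energy at B3LYP-D3(BJ)/def2-SVP in the gas phase.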